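`O=C(Nc1ccc2ncnc(Nc3ccc(F)c(Cl)c3)c2c1)Nc1cc[c:5]([C:4](=[O:1])[N:7]2[CH2:2]COC[CH2:6]2)[cH:3]c1`

I start at the far end, at the benzene ring that carries fluorine and chlorine. An amine nitrogen links that ring to the quinazoline. From the quinazoline a urea leads to another benzene ring. I walk around this ring to C5, para to the urea nitrogen, with C3 beside it. C5 carries the carbonyl carbon C4. C4 holds O1 and is bonded to N7, the nitrogen of a morpholine ring. C2 and C6 are the ring carbons on N7. The walk ends here, and C4-N7 is my moving part. No bond forms or breaks: this is a turn about the carbon-nitrogen bond of a tertiary amide. I keep my eyes on that bond. Both geometries and energies stem from a neural network potential named OrbMol v2.

The forecaster saw only this drawing and the motion, and held that donation from the nitrogen lone pair gave the axis partial double character, while crowding between C6 and the aryl ring turned that ring well out of the amide plane. Turning the bond was taken to remove the donation, with N7 going pyramidal, the morpholine ring standing roughly perpendicular to the carbonyl plane, the axis stretching and C4-O1 tightening a little. The barrier was placed below that of a simple dialkyl amide for several reasons. The aryl ring competed for the carbonyl and could conjugate better once the crowding eased, and its para urea nitrogen fed in further electrons. The ring oxygen drew electrons inductively and made N7 a poorer donor, and the gas phase offered no stabilisation of the polar ground state. The end state only exchanged C2 and C6 across a symmetric ring, leaving just a little conformational residue from the distant chain to set the minima apart.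

Now I read the path in order: first minimum, transition state, second minimum. C2 and C6 trade places: C2 is on the side of O1 in the first minimum, C6 in the second minimum. The drawing makes C2 and C6 equivalent: the two ends differ only in how the rest is folded. In the first minimum the dihedral angle O1-C4-N7-C2 is about 0°, at the transition state 61°, in the second minimum about 165°, and the dihedral angle O1-C4-N7-C6 is about -160° in the first minimum, -63° in the transition structure and about 0° in the second minimum. At the saddle point both groups on N7 lean toward O1, one on each face of the carbonyl plane. The forecast gets its first test here. C4-N7 is 1.36 Å in the first minimum, 1.44 Å at the transition state and 1.36 Å in the second minimum. For the axis at the transition state the forecast came to 1.45 Å, 0.01 Å too long. Then I look at N7 itself. The angle sum at N7 moves from 357° through about 335° in the transition state to 358°. I check the other bonds at C4. In the first minimum C4-O1 is 1.22 Å, at the transition state 1.21 Å, in the second minimum 1.22 Å. C4-C5 passes from 1.50 Å in the first minimum to 1.48 Å in the transition structure and to 1.50 Å in the second minimum. The aryl ring is my last geometric check. The group joined through C5-C4 turns as well: in the first minimum the twist about C5-C4 (zero when flat) is about 40°, at the transition state about 0°, in the second minimum about 50°.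

I turn to the energies. Gas-phase electronic energy is meant, measured from the starting form. The path climbs over a barrier of 13.9 kcal/mol. The path was traced from a single starting conformer. For the barrier the guess was 13.5 kcal/mol, 0.4 kcal/mol too low. The second minimum sits 1.9 kcal/mol above the first, and that leaves 12.0 kcal/mol for the reverse step. The guess for the end minus the start, 0.0 kcal/mol, lay 1.9 kcal/mol too low. Just one of the two paths over the top was calculated. I leave the path there. The potential was built to copy ωB97M-V with def2-TZVPD.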